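`C[S@@:7](=[O:9])[S:3][CH2:4]c1ccccc1F`

Start with the left-hand molecule as drawn. Sulfur S7 carries a methyl group and a double-bonded oxygen, O9, and it is joined to a second sulfur, S3. S3 is joined to carbon C4, a benzylic carbon that holds H4 and a phenyl ring with a fluorine on the ring carbon next to the point of attachment. Drawn out, the reaction is `C[S@@:7](=[O:9])[S:3][CH2:4]c1ccccc1F>>C[S:7][OH:9].Fc1ccccc1[CH:4]=[S:3]`.

As drawn, from left to right, this step is a syn elimination of a thiosulfinate over five centres, giving a thiocarbonyl compound and a sulfenic acid.

Reading across the arrow, H4-C4 breaks, H4-O9 forms and S3-S7 breaks. C4-S3 rises to a double bond, and S7-O9 drops to a single bond. The reacting atoms form a ring of five atoms at the transition state.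

How hard should that be? The forecaster reasoned that a sulfur-sulfur bond is weak and long, so stretching it should cost little. It thought the benzylic hydrogen and the link between the new carbon-sulfur double bond and the ring should ease the step further. On the energy balance, the forecaster reasoned that the strong new oxygen-hydrogen bond would be offset by a poor carbon-sulfur pi bond and by the lost sulfur-oxygen double-bond character. It expected the step to cost energy overall, with conjugation to the ring keeping the cost in check.

Now for real figures. Unless something else is named, an energy here is an electronic energy at ωB97M-V/def2-TZVP on geometries from B3LYP-D3(BJ)/def2-SVP in the gas phase, and a barrier is counted from the reactant at its lowest located minimum. For this saddle point, the calculation gives a barrier of 25.9 kcal/mol in electronic energy above the reactant at its lowest located minimum at ωB97M-V/def2-TZVP//B3LYP-D3(BJ)/def2-SVP in the gas phase. The blind forecast of 26.0 kcal/mol for the barrier in electronic energy above the reactant at its lowest located minimum at ωB97M-V/def2-TZVP//B3LYP-D3(BJ)/def2-SVP in the gas phase came out 0.1 kcal/mol too high, which counts as a hit.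

That is one way of quoting the climb, and other kinds of energy sit beside it. The first stop is a barrier of 22.4 kcal/mol in electronic energy with zero-point energy above the reactant at its lowest located minimum at ωB97M-V/def2-TZVP//B3LYP-D3(BJ)/def2-SVP in the gas phase. Next comes a barrier of 22.1 kcal/mol in enthalpy above the reactant at its lowest located minimum at ωB97M-V/def2-TZVP//B3LYP-D3(BJ)/def2-SVP in the gas phase. The usual figure for a chemist thinking about a reaction is a barrier of 23.0 kcal/mol in free energy (harmonic, 1 atm) above the reactant at its lowest located minimum at ωB97M-V/def2-TZVP//B3LYP-D3(BJ)/def2-SVP in the gas phase. With the standard state changed, the figure reads as a barrier of 23.0 kcal/mol in free energy (harmonic, 1 M) above the reactant at its lowest located minimum at ωB97M-V/def2-TZVP//B3LYP-D3(BJ)/def2-SVP in the gas phase.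

Grimme's treatment of low modes gives each vibration an entropy between that of a harmonic oscillator and that of a free rotor, closer to the rotor the softer the vibration, while zero-point energy and enthalpy stay harmonic. This treatment yields a barrier of 22.7 kcal/mol in free energy (low modes after Grimme, 1 atm) above the reactant at its lowest located minimum at ωB97M-V/def2-TZVP//B3LYP-D3(BJ)/def2-SVP in the gas phase. The other standard state yields a barrier of 22.7 kcal/mol in free energy (low modes after Grimme, 1 M) above the reactant at its lowest located minimum at ωB97M-V/def2-TZVP//B3LYP-D3(BJ)/def2-SVP in the gas phase.

Now to where the step leads. The step ends with a reaction energy of 15.0 kcal/mol in electronic energy between the minima at the two ends of the path at ωB97M-V/def2-TZVP//B3LYP-D3(BJ)/def2-SVP in the gas phase. The geometry level gives a reaction energy of 3.0 kcal/mol in electronic energy between the minima at the two ends of the path at B3LYP-D3(BJ)/def2-SVP in the gas phase. The step also has a reaction energy of 19.7 kcal/mol in electronic energy between the separate, relaxed molecules of the two sides at ωB97M-V/def2-TZVP//B3LYP-D3(BJ)/def2-SVP in the gas phase. The blind forecast of 10.0 kcal/mol for the reaction energy in electronic energy between the separate, relaxed molecules of the two sides at ωB97M-V/def2-TZVP//B3LYP-D3(BJ)/def2-SVP in the gas phase came out 9.7 kcal/mol too low.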